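`c1ccc(-c2cc[n:3][c:9]([N:2]=[N+:7]=[N-:4])c2)nc1`

Which of the bonds N3-N4, C9-N2 and N7-N4 has to be made, and which has to change its order, in `c1ccc(-c2cc[n:3][c:9]([N:2]=[N+:7]=[N-:4])c2)nc1>>c1ccc(-c2cc[n:3]3[n:4][n:7][n:2][c:9]3c2)nc1`? As drawn, from left to right, this step is an azide-tetrazole ring closure.

The one bond to make is N3-N4; C9-N2 and N7-N4 change their order and remain links between the same atoms. The reactant `[N-:4]=[N+:7]=[N:2][c:9]1cc(-c2ccccn2)cc[n:3]1` is a pyridine ring with two substituents. Its ring nitrogen is N3, and the ring carbon next to it, C9, carries the azide group. That group is a chain of three nitrogens: N2 is bonded to C9, N7 stands in the middle with a formal positive charge, and N4 stands at the free end with a formal negative charge. As drawn, C9-N2 is a single bond and N7-N4 a double bond. The second substituent is another pyridine ring, joined through the carbon next to its own nitrogen to the ring carbon para to N3; one ring carbon lies between that carbon and C9. N3 is bonded to its two ring carbons and carries no substituent, and N4 is bonded to N7 alone. The atoms N3, C9, N2, N7 and N4 make an open chain of five, so N3-N4 closes a ring. The product `c1ccc(-c2cc[n:3]3[n:4][n:7][n:2][c:9]3c2)nc1` holds that new five-membered tetrazole ring, fused to the six-membered pyridine ring through N3 and C9. N3 now bears three ring bonds, to C9, to N4 and to its other ring carbon, and the product as drawn carries no formal charges.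

Barriers from the reactant at its lowest located minimum, in electronic energy, in the gas phase, on geometries optimised at B3LYP-D3(BJ)/def2-SVP. 21.0 kcal/mol at B3LYP/def2-SVP, 20.3 kcal/mol at B3LYP-D3(BJ)/def2-SVP: this step's barrier moves by -0.7 kcal/mol between the two. Of its class 355 steps are computed alike: for them that move has a median of -0.6 kcal/mol, and eight of ten lie between -1.0 kcal/mol and -0.5 kcal/mol: this step lies inside that span. Add the class's median to a barrier at B3LYP/def2-SVP: in eight of ten or more of these steps the sum lay within 0.4 kcal/mol of the barrier at B3LYP-D3(BJ)/def2-SVP; on a next step of the class allow for as much. On this step itself 21.0 kcal/mol with the median added gives 20.4 kcal/mol, 0.1 kcal/mol from the 20.3 kcal/mol at B3LYP-D3(BJ)/def2-SVP: within that allowance.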